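I start with the bonds in `c1(C#CC[N:8]2CCN(CC2)C)nc(cc(C)c1)N.[Br:4][CH2:9]C=C>>Cc1cc(N)nc(c1)C#CC[N+:8]1([CH2:9]C=C)CCN(C)CC1.[Br-:4]`. N8-C9 forms. C9-Br4 breaks.

The change drawn is a substitution of halide by a tertiary amine.

I read the structures next. The substrate holds a six-membered ring with two nitrogens. One of them is N8, and in the reactant it carries three carbons. In the product N8 carries four carbons and a formal positive charge. C9 is the methylene carbon of the allyl bromide, next to the carbon-carbon double bond. Br4 stands alone in the products as bromide, with a formal negative charge. The triple bond and the other ring stand unchanged on both sides.

Now I list what is open. How high is the barrier of this one saddle point? In which kind of energy do I quote it? What is the zero of the count?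

I need a convention for the numbers, and I fix it here: barriers count from the separate molecules, in gas-phase electronic energy, except where stated. Both geometries and energies come from a neural network potential, OrbMol v2. I take the bare number now. The saddle point gives this step a 15.2 kcal/mol barrier, in electronic energy, above the isolated molecules. The barrier is that of one initial conformer.

Next I change the kind of energy. I go straight to free energy, with low modes after Grimme. In that treatment each vibration's entropy lies between that of a harmonic oscillator and that of a free rotor, the softer the vibration the closer to the rotor, while zero-point energy and enthalpy stay harmonic. In free energy (low modes treated after Grimme, 1 atm and 298 K), the barrier counted from the separated molecules stands 15.3 kcal/mol above its value in electronic energy. The same saddle point now carries a 30.5 kcal/mol barrier, in free energy, above the isolated molecules.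

Then I change the zero and go back to the bare number. Counting from the two partners' complex instead of the separate molecules adds 7.5 kcal/mol to the electronic barrier. I write that one down as a 22.7 kcal/mol barrier, in electronic energy, above the partners' complex. With the kind of energy changed once more, I write down a 24.2 kcal/mol barrier, in free energy, above the complex of the two partners. The potential stands in for ωB97M-V/def2-TZVPD.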